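Start with the groups beside the axis in `c1c(-c2c(cccn2)C(F)(F)F)cccc1C([NH:9][c:6]1[c:10]([c:2]([cH:1]cc1)[C:3](F)([F:8])F)-[c:11]1[c:5](ccc[n:4]1)[F:7])=O`, molecule A, and in `F[C:18]([F:17])([c:14]1[c:19]([cH:13]ccc1)-[c:15]1[c:12](n2c(cccc2)[n:16]1)NC1CCCCC1)F`, molecule B. Which of them turns over the lower barrier, you ask? Each axis leaves a benzene ring that holds a trifluoromethyl group on a carbon next to the axis, and each arrives at a ring containing nitrogen, with that nitrogen bonded directly to the axis carbon. There the drawings part company. In molecule A the axis C10-C11 joins two six-membered rings, the second of them a pyridine. In molecule B the axis C19-C15 ends on a five-membered ring, fused along one edge to a six-membered ring, with a nitrogen at the fusion. Each shows a turn around the bond linking two aromatic rings, through the plane. All the figures in this answer have one origin. Both energies and geometries are those of OrbMol v2 (a neural network potential). Take molecule A first. Of the four atoms beside the axis of molecule A, C6 bears a nitrogen substituent, C2 bears a trifluoromethyl group, C5 bears a fluorine and N4 is bare. That nitrogen on C6 belongs to an amide: it holds H9 and a carbonyl group, and the carbonyl leads on to a further benzene ring with a second pyridine attached. At the transition state C6 of molecule A faces N4 and C2 faces C5. Read the turn as a sequence of frames. The angle between the two ring planes of molecule A moves from about 75° through 9° at the transition state to about 65°. The torsion angle C6-C10-C11-C5 of molecule A measures 176° at the saddle. Now the edges. On the edge where C6 of molecule A faces N4, the closest contact at the transition state is H9···N4 at 1.80 Å. Here H9 is the amide hydrogen and N4 the pyridine nitrogen. Where C2 of molecule A passes C5, the nearest approach is F8···F7 at 2.38 Å. F8 sits on C3 and F7 on C5. The framework answers too. C10-C11 of molecule A goes from 1.49 Å in the first minimum to 1.53 Å in the transition structure and to 1.49 Å in the second minimum. At the transition state the angle C10-C11-C5 of molecule A comes to 131°; it is 121° in the first minimum and 121° in the second minimum. C2-C3 of molecule A turns as well on the way, and the dihedral angle C1-C2-C3-F8 of molecule A measures -131° in the transition structure. The energies come next, with a word on their quality first. The potential approximates ωB97M-V in def2-TZVPD. A convention applies here. The scale is gas-phase electronic energy, from the first minimum. The computation shows a 23.5 kcal/mol barrier for molecule A. Each barrier comes from one starting conformer only. The end minus the start of molecule A is 0.1 kcal/mol, too little to call one the lower. Now molecule B. Next to the axis of molecule B, C13 bears a hydrogen, C14 bears a trifluoromethyl group, N16 is bare and C12 bears a nitrogen substituent. The nitrogen on C12 holds a hydrogen and a cyclohexyl ring, and C12 itself is bonded to the fusion nitrogen. At the transition state C14 of molecule B faces N16 and C13 faces C12. The twist of one ring against the other of molecule B reads 11° at the saddle point, against about 65° in the first minimum and about 55° in the second minimum. On the edge where C14 of molecule B faces N16, the closest contact at the saddle point is F17···N16 at 2.69 Å. F17 is one of the fluorines on C18. The group joined through C18-C14 of molecule B turns as well. The same calculation places a saddle point 7.3 kcal/mol above the start for molecule B. The end of molecule B lies at 0.4 kcal/mol against the start, which counts as level. Each molecule has one computed transition state here, and others may exist. Here is the answer to your question. Molecule B passes over a barrier 16.2 kcal/mol lower than that of molecule A. Look back at the two drawings again. These are different molecules, so a gap in barrier need not come from the axis alone.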